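Look with me at this step: `COC(=O)[CH:1]=[N+:2]=[N-:5].C[C:6](C(=O)C(F)(F)F)=[CH2:7]>>COC(=O)[C@@H:1]1[N:2]=[N:5][CH2:7][C@:6]1(C)C(=O)C(F)(F)F`. At first sight the forecaster reasoned that the trifluoromethyl ketone should open the alkene to nucleophilic attack. The step drawn here, read from left to right, is a 1,3-dipolar cycloaddition of a diazo compound to an alkene. Partner A is `COC(=O)[CH:1]=[N+:2]=[N-:5]`, which bears C1, N2 and N5, and partner B is `[CH2:7]=[C:6](C)C(=O)C(F)(F)F`, which bears C6 and C7.

Now read the drawing as you would at the board. C1 carries the ester group and a hydrogen, and N5 is the end nitrogen of the chain. C6 carries the methyl group and the trifluoroacetyl group, and C7 is the methylene end. Which bonds must form? C1-C6 and N5-C7 are the two new bonds, so a five-membered ring closes through C1, N2, N5, C7 and C6. C1-N2 drops to a single bond, and so does C6-C7.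

What would you make of that pairing if you had only these structures? The forecaster reasoned that C1 should be the nucleophilic end of the dipole. It concluded that the natural partner of C1 would be C7. The forecaster argued that the pairing as drawn would cost something on two counts. C1 and its ester group would have to approach a carbon that already carries two groups. The forecaster thought that the better frontier-orbital match of C1 with C7 would be given up as well. It expected a barrier above that of the opposite orientation on both counts. The forecaster expected the two forming bonds to be close in length at the saddle point. C6 should keep C1 at a distance, so C1-C6 should be a little longer than N5-C7. The forecaster judged that both bonds would be only partly formed with the ring still open, and it concluded that the transition state would be central.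

So what does the calculation say? The path runs in one stage. Start with the geometry of the saddle point, where you can lay a ruler on the two forming bonds. The optimised structure has C1-C6 at 2.34 Å at the transition state. The forecast of 2.35 Å for C1-C6 is 0.01 Å longer than the calculated value and counts as a hit. At the nitrogen end, the calculation places N5-C7 at 1.97 Å. The forecast of 2.25 Å for N5-C7 is 0.28 Å longer than the calculated value. So the two forming bonds differ more in length than the forecaster expected. Where do these two bonds finish? The product carries C1-C6 at 1.57 Å at the product end of the path and N5-C7 at 1.47 Å.

How far have the bonds come? Here you need a convention: the charges are IAO charges and the bond orders are of Wiberg's kind, in the IAO basis, at B3LYP-D3(BJ)/def2-SVP. The forming bonds show a C1-C6 bond order of 0.30 at the transition state and an N5-C7 bond order of 0.48. Beside them stand a C1-N2 bond order of 1.26, a C6-C7 bond order of 1.39 and an N2-N5 bond order of 2.21. Put as progress, C1-C6 stands at 32% of its change in bond order, and N5-C7 stands at 48% of its change in bond order. On average the two forming bonds stand at 40% of their change in bond order, and the structure has a synchronicity of 0.81 at the transition state. What sort of transition state is that? The blind forecast that the transition state would be central does not hold: this is an early transition state.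

Now the electrons. Which way has charge moved between the partners? Partner A has given up 0.09 e of charge at the transition state, and partner B has taken up 0.09 e of charge at the transition state. The frontier orbitals stand beside that: the gap from the HOMO of partner B to the LUMO of partner A at B3LYP-D3(BJ)/def2-SVP, 5.8 eV, is larger than the gap from the HOMO of partner A to the LUMO of partner B at B3LYP-D3(BJ)/def2-SVP, 4.4 eV.

Before any energy, fix the ground rules: unless something else is named, an energy here is an electronic energy at ωB97M-V/def2-TZVP on geometries from B3LYP-D3(BJ)/def2-SVP in the gas phase and a barrier is counted from the complex of the two partners. What does it cost to bend each partner into its saddle-point shape? The electronic distortion energy of partner B at B3LYP-D3(BJ)/def2-SVP in the gas phase, 12.3 kcal/mol, is smaller than that of partner A, 25.0 kcal/mol. Against that bill stands an electronic interaction energy of -24.6 kcal/mol between the two distorted partners at the transition state at B3LYP-D3(BJ)/def2-SVP in the gas phase. Across the full step, the calculation gives a reaction energy of -22.6 kcal/mol between the minima at the two ends of the path, in electronic energy at ωB97M-V/def2-TZVP//B3LYP-D3(BJ)/def2-SVP in the gas phase.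

One question remains: how high is the climb? The computed answer is a barrier of 22.7 kcal/mol above the complex of the two partners, in electronic energy at ωB97M-V/def2-TZVP//B3LYP-D3(BJ)/def2-SVP in the gas phase. The blind forecast of 18.0 kcal/mol for the barrier in electronic energy above the complex of the two partners at ωB97M-V/def2-TZVP//B3LYP-D3(BJ)/def2-SVP in the gas phase lies 4.7 kcal/mol under the calculated value.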